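`C[C:7]([CH:1]=[CH2:2])=[CH2:8].C[CH:4]=[S:5]`

One methyl group sits on C7, next to the reacting end C8, and one on C4, itself a reacting atom, in `C[C:7]([CH:1]=[CH2:2])=[CH2:8].C[CH:4]=[S:5]>>C[C:7]1=[CH:1][CH2:2][S:5][C@H:4](C)[CH2:8]1`. As drawn, from left to right, this step is a hetero-Diels-Alder reaction of a diene with a thiocarbonyl compound.

What are the two molecules? The diene `[CH2:2]=[CH:1][C:7](=[CH2:8])C` has two methylene ends, C2 and C8. C8 is double-bonded to C7, and C2 is double-bonded to C1, which carries one hydrogen. The thiocarbonyl compound `C[CH:4]=[S:5]` has C4 double-bonded to S5, and C4 also carries one hydrogen.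

Which bonds change? Two bonds form: C8-C4 and C2-S5. C4-S5 drops to a single bond. C8-C7 and C1-C2 each drop to a single bond, and C7-C1 rises to a double bond.

What is new in the product? `C[C:7]1=[CH:1][CH2:2][S:5][C@H:4](C)[CH2:8]1` has a six-membered ring holding one sulfur atom, and C4 is now a stereocentre.

One level throughout, B3LYP-D3(BJ)/def2-SVP, gas phase, geometries and harmonic frequencies included; in this class two molecules meet at the saddle point; each barrier is taken from the separated molecules. The zero-point energy is the vibrational energy left at absolute zero; the saddle point's share less the starting point's is added to the electronic barrier. This step shows 4.6 kcal/mol as electronic barrier and 6.2 kcal/mol with zero-point energy, hence a correction of +1.6 kcal/mol. A median correction of +1.4 kcal/mol comes from 148 counted steps of the class; the range +0.9 kcal/mol to +1.8 kcal/mol covers four of five; the step told here lies inside that range. Adding 1.4 kcal/mol to the electronic barrier of each of these steps gave the one with zero-point energy to within 0.5 kcal/mol in at least four cases in five: the margin to keep. 4.6 kcal/mol plus 1.4 kcal/mol makes 6.0 kcal/mol; computed: 6.2 kcal/mol; the gap, 0.2 kcal/mol, lies inside the margin.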